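`COC(C[C:8](C)([CH3:2])[S@@:9](C)=[O:4])OC>>COC(C[C:8](C)=[CH2:2])OC.C[S:9][OH:4]`

`C[S@:9](=[O:4])[C:8](C)(Cc1c(F)c(F)c(F)c(F)c1F)[CH3:2]>>C[S:9][OH:4].C[C:8](Cc1c(F)c(F)c(F)c(F)c1F)=[CH2:2]`

The two reactions drawn here belong to one class: read from left to right, each is a sulfoxide syn elimination.

Both reactions share one reacting core. Each reactant is a methyl sulfoxide: the sulfur S9 carries a methyl group and the oxygen O4, and it is bonded to C8, a carbon that bears no hydrogen. Besides S9, C8 carries the methyl carbon C2, a second methyl group and a methylene group. One of the hydrogens on C2 is H2. In each reaction the H2-O4 bond forms, the H2-C2 bond breaks and the C8-S9 bond breaks, all in the same step, and C2-C8 rises to a double bond while O4-S9 drops to a single bond.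

The one group that is changed hangs on the methylene carbon. In the dimethoxymethyl member it is a carbon bearing one hydrogen and two methoxy groups. In the pentafluorophenyl member it is a benzene ring bearing five fluorine atoms and joined to the methylene carbon through its sixth ring carbon. The methylene carbon stands between the changed group and C8: one atom separates that group from the reacting atoms.

Each reaction gives two products. One is the same in both: methanesulfenic acid, in which S9 carries the methyl group and O4, and O4 carries the former H2. The other is an alkene with a terminal double bond between C2 and C8, where C8 retains its second methyl group and the methylene carbon with the changed group.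

Two barriers that lie 1.0 kcal/mol or less apart count as too close to call; the zero of both barriers is the reactant at its lowest located minimum; all barriers here are electronic energies in the gas phase; one set of geometries, from B3LYP-D3(BJ)/def2-SVP, serves both levels.

At B3LYP-D3(BJ)/def2-SVP the calculation gives 22.9 kcal/mol for the dimethoxymethyl member and 23.1 kcal/mol for the pentafluorophenyl member: the two lie 0.2 kcal/mol apart, too close to call.

The dimethoxymethyl member comes to a barrier of 26.8 kcal/mol at B3LYP-D3(BJ)/def2-TZVP, the pentafluorophenyl member to one of 29.1 kcal/mol; the dimethoxymethyl member's is the lower by 2.3 kcal/mol.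

The barriers move by +3.9 kcal/mol for the dimethoxymethyl member and by +6.0 kcal/mol for the pentafluorophenyl member between B3LYP-D3(BJ)/def2-SVP and B3LYP-D3(BJ)/def2-TZVP; the pentafluorophenyl member's barrier less the dimethoxymethyl member's makes a gap of +0.2 kcal/mol before the change and of +2.3 kcal/mol after, a move of 2.1 kcal/mol.

Among 86 counted pairs that 83 reactions of the class form, the sizes of the moves have these medians: 6.2 kcal/mol for a barrier, 0.7 kcal/mol for a gap; for eight of ten gaps the move is 1.4 kcal/mol or less; of the 66 pairs whose gap is called at B3LYP-D3(BJ)/def2-SVP, the order at B3LYP-D3(BJ)/def2-TZVP is the same in 60, the reverse in none and too close to call in 6; this pair is among those counted.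

Turning to a further pair of the class, what the gap is at B3LYP-D3(BJ)/def2-SVP serves as the estimate at B3LYP-D3(BJ)/def2-TZVP, and eight of ten stay within 1.4 kcal/mol of that; a barrier by itself moves by 6.2 kcal/mol in the median, at least twice as far as a gap (0.7 kcal/mol); what is counted is what the change of level does to a pair's gap, not the error of either level.

The gap of this pair moves by 2.1 kcal/mol, which lies beyond the 1.4 kcal/mol that covers eight cases of ten; and an order that cannot be called at B3LYP-D3(BJ)/def2-SVP is called at B3LYP-D3(BJ)/def2-TZVP: the lower barrier is the dimethoxymethyl member's.

How often such an estimate holds was counted on some computed cases of the class; for further cases it may hold less often.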